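Start with what you can read off the drawing: `Br[C:4]([CH:9]=[CH2:2])=[CH2:7].COC(=O)[C:8](SC)=[CH2:5]>>COC(=O)[C@@:8]1(SC)[CH2:7][C:4](Br)=[CH:9][CH2:2][CH2:5]1`. In the first molecule, C4 carries the bromine and is bonded to both C7 and C9, while C2 and C7 are ends that carry only hydrogens. In the second molecule, C8 carries two groups, the ester group and a methyl group bound through sulfur, and its partner in the double bond, C5, is again an end with only hydrogens. What must change? C2-C5 forms and C7-C8 forms, so a ring closes. That ring holds six atoms: C2, C5, C8, C7, C4 and C9. In the same step C4-C7, C5-C8 and C2-C9 each drop to a single bond, and C9-C4 rises to a double bond. The step drawn here, read from left to right, is a Diels-Alder reaction.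

How high should the climb be, if all you have is the drawing? The forecaster reasoned that the ester group on C8 would lower the barrier compared with an unactivated alkene. It reasoned that the fully substituted C8 would raise the barrier again somewhat.

Now for the calculation, and first for what you are counting: barriers are counted from the separated molecules; unless something else is named they are given in electronic energy, in the gas phase, at ωB97M-V/def2-TZVP//B3LYP-D3(BJ)/def2-SVP. The path computed for this step runs through the endo saddle point. For this saddle point the calculation gives a barrier in electronic energy above the separated molecules at ωB97M-V/def2-TZVP//B3LYP-D3(BJ)/def2-SVP in the gas phase that comes to 20.0 kcal/mol. The blind forecast of 18.0 kcal/mol for the barrier in electronic energy above the separated molecules at ωB97M-V/def2-TZVP//B3LYP-D3(BJ)/def2-SVP in the gas phase lies 2.0 kcal/mol under the calculated value and counts as a hit.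

Can you count from somewhere else? You can start from the two molecules once they have settled against each other. That start gives a barrier in electronic energy above the complex of the two partners at ωB97M-V/def2-TZVP//B3LYP-D3(BJ)/def2-SVP in the gas phase that comes to 23.7 kcal/mol. As for the level that shaped the geometries, counted from the complex of the two partners the barrier in electronic energy at B3LYP-D3(BJ)/def2-SVP in the gas phase is 5.7 kcal/mol higher than counted from the separated molecules. Keep basis-set superposition in mind: with a double-zeta basis, partners that sit close use each other's basis functions, so the complex and the saddle point both come out a few kcal/mol too low relative to the separated molecules.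

What happens if you change the method and leave the structures alone? Keeping the structures of the saddle point and of the minima on both sides as B3LYP-D3(BJ)/def2-SVP gave them, the barrier in electronic energy above the separated molecules in the gas phase is 11.6 kcal/mol at B3LYP-D3(BJ)/def2-SVP, 16.2 kcal/mol at B3LYP-D3(BJ)/def2-TZVP, 19.3 kcal/mol at M06-2X/def2-TZVP, 20.3 kcal/mol at ωB97X-D/def2-TZVP and 20.0 kcal/mol at ωB97M-V/def2-TZVP. You can also write these as shifts: in electronic energy in the gas phase, the change from B3LYP-D3(BJ)/def2-SVP to B3LYP-D3(BJ)/def2-TZVP//B3LYP-D3(BJ)/def2-SVP raises the barrier, counted from the separated molecules, by 4.6 kcal/mol. Next comes the second functional: in electronic energy in the gas phase, the change from B3LYP-D3(BJ)/def2-SVP to M06-2X/def2-TZVP//B3LYP-D3(BJ)/def2-SVP raises the barrier, counted from the separated molecules, by 7.7 kcal/mol. Then the third: in electronic energy in the gas phase, the change from B3LYP-D3(BJ)/def2-SVP to ωB97X-D/def2-TZVP//B3LYP-D3(BJ)/def2-SVP raises the barrier, counted from the separated molecules, by 8.7 kcal/mol.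

And the surrounding medium? Here, going from the gas phase to a conductor-like polarizable continuum model of toluene at B3LYP-D3(BJ)/def2-SVP, in electronic energy, moves the barrier, counted from the separated molecules, by 0.2 kcal/mol, which counts as about the same. The polar medium comes next: going from the gas phase to a conductor-like polarizable continuum model of acetonitrile at B3LYP-D3(BJ)/def2-SVP, in electronic energy, moves the barrier, counted from the separated molecules, by 0.6 kcal/mol, which counts as about the same.

Where does the step lead? The forecaster reasoned that trading two pi bonds for two sigma bonds would make the step strongly downhill. It thought that the new quaternary centre at C8 and the lost conjugation of the ester group with the alkene would temper that.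

The path ends with a reaction energy of -41.5 kcal/mol in electronic energy between the minima at the two ends of the path at ωB97M-V/def2-TZVP//B3LYP-D3(BJ)/def2-SVP in the gas phase. The geometry's own level has a reaction energy of -38.8 kcal/mol in electronic energy between the minima at the two ends of the path at B3LYP-D3(BJ)/def2-SVP in the gas phase. The calculation also has a reaction energy of -48.0 kcal/mol in electronic energy between the separate, relaxed molecules of the two sides at ωB97M-V/def2-TZVP//B3LYP-D3(BJ)/def2-SVP in the gas phase. The blind forecast of -32.0 kcal/mol for the reaction energy in electronic energy between the separate, relaxed molecules of the two sides at ωB97M-V/def2-TZVP//B3LYP-D3(BJ)/def2-SVP in the gas phase lies 16.0 kcal/mol over the calculated value.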